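What has to be known at the outset is what stands on the page: `C[c:2]1[cH:8][cH:9]c(=O)o[cH:1]1.C[C:3]#[C:5]C=O>>C[C:2]1=[CH:8][C@@H:9]2C(=O)O[C@H:1]1[C:3](C)=[C:5]2C=O`.

The forecaster thought of the ring of the left-hand molecule as a four-carbon unit with its ends at C1 and C9, and it pictured the triple bond as the two-carbon unit that bridges them. The step drawn here, read from left to right, is a Diels-Alder reaction of a 2-pyrone with an alkyne. Partner A is `C[c:2]1[cH:8][cH:9]c(=O)o[cH:1]1`, which bears C1, C2, C8 and C9, and partner B is `C[C:3]#[C:5]C=O`, which bears C3 and C5. The drawing settles the atoms. C1 stands next to the ring oxygen, C9 stands next to the carbonyl carbon of the ring, a methyl group sits on C2, a methyl group sits on C3, and the aldehyde group sits on C5. Two bonds form, C1-C3 and C9-C5.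

How long would each of them be at the saddle point? The forecaster mistakenly reasoned that the ring oxygen would make C1 the most nucleophilic end of the ring, whereas a π donor on C1 in fact makes the far end, C9, more nucleophilic. It reasoned that the methyl group on C2 would push electron density towards C1. It argued that the aldehyde group would make C3 the electrophilic end of the triple bond. The forecaster expected C1-C3 to sit at the ordinary length of a forming bond and C9-C5 to be stretched out further.

What would the climb cost? The forecaster reasoned that the barrier would have to pay for disrupting the delocalized ring. It thought that the linear alkyne carbons would have to bend to reach the new bonds. It judged that the aldehyde group and the ring oxygen would lower that cost without removing it. From these costs it guessed a height above the preformed complex. The forecaster pictured the bonds as still long and the alkyne as only partly bent, and it expected the ring to have lost much of its planarity. It concluded that the transition state would be central.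

Now the geometry. The optimised saddle point has C1-C3 at 2.04 Å at the transition state. For this bond, the forecast of 2.10 Å for C1-C3 is 0.06 Å longer than the calculated value and counts as a hit. The other new bond stands in the same structure as C9-C5 at 2.42 Å. The forecast of 2.50 Å for C9-C5 is 0.08 Å longer than the calculated value and counts as a hit. For scale, the finished bicycle has C9-C5 at 1.53 Å at the product end of the path and C1-C3 at 1.53 Å.

What does reaching that geometry cost? An energy needs its terms stated. Unless something else is named, an energy here is an electronic energy at ωB97M-V/def2-TZVP on geometries from B3LYP-D3(BJ)/def2-SVP in the gas phase, and a barrier is counted from the complex of the two partners. The bill opens with an electronic distortion energy of partner A of 20.2 kcal/mol at B3LYP-D3(BJ)/def2-SVP in the gas phase. The second entry is an electronic distortion energy of partner B of 15.0 kcal/mol at B3LYP-D3(BJ)/def2-SVP in the gas phase. Against these two stands an electronic interaction energy of -17.7 kcal/mol between the two distorted partners at the transition state at B3LYP-D3(BJ)/def2-SVP in the gas phase. The 20.2 kcal/mol of electronic energy to distort partner A, the 15.0 kcal/mol of electronic energy to distort partner B and the electronic interaction energy of -17.7 kcal/mol between them add up to the barrier of 17.5 kcal/mol in electronic energy above the separated molecules at B3LYP-D3(BJ)/def2-SVP in the gas phase. The height that answers the question comes next, and the calculation has a barrier in electronic energy above the complex of the two partners at ωB97M-V/def2-TZVP//B3LYP-D3(BJ)/def2-SVP in the gas phase that comes to 26.6 kcal/mol. The blind forecast of 25.0 kcal/mol for the barrier in electronic energy above the complex of the two partners at ωB97M-V/def2-TZVP//B3LYP-D3(BJ)/def2-SVP in the gas phase lies 1.6 kcal/mol under the calculated value and counts as a hit.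

What of the step as a whole? Here the calculation has a reaction energy in electronic energy between the minima at the two ends of the path at ωB97M-V/def2-TZVP//B3LYP-D3(BJ)/def2-SVP in the gas phase that comes to -37.7 kcal/mol.

Which orbital pair lies closer in energy? The gap from the HOMO of partner B to the LUMO of partner A at B3LYP-D3(BJ)/def2-SVP, 5.6 eV, is larger than the gap from the HOMO of partner A to the LUMO of partner B at B3LYP-D3(BJ)/def2-SVP, 4.7 eV.

How far has the electronic rearrangement gone at the saddle point? Two definitions are needed here. Charges are IAO charges and bond orders are Wiberg bond orders in the IAO basis, at B3LYP-D3(BJ)/def2-SVP. Across the gap between the partners, partner A has given up 0.07 e of charge at the transition state, and partner B has taken up 0.07 e of charge at the transition state. The new bonds show a bond order of 0.24 for C9-C5 at the transition state and a bond order of 0.43 for C1-C3. In the old framework the calculation has a bond order of 1.41 for C8-C2, a bond order of 1.44 for C9-C8 and a bond order of 1.30 for C2-C1. The alkyne bond stands at a bond order of 2.30 for C5-C3. C9-C5 has made 25% of its change in bond order, and C1-C3 has made 43% of its change in bond order. C1-C3 is further along than C9-C5 at the transition state. The two forming bonds have made 34% of their change in bond order on average at the transition state. The path runs in one stage. The blind forecast that the transition state would be central does not hold: the transition state is early.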